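The diene `C[C:6](=[CH2:5])/[CH:7]=[CH:8]/Cl` carries a methyl group on C6 and a chlorine on C8, while its other end, C5, is a plain methylene carbon. The alkyne `N#C[C:9]#[CH:4]` carries a cyano group on C9, and C4 bears only a hydrogen. Both partners are unsymmetrical, so there are two ways to join them into a six-membered ring.

Which bonds does each way make? On path 2 the new bonds are C5-C9 and C8-C4, and the ring that results is `C[C:6]1=[CH:7][C@H:8](Cl)[CH:4]=[C:9](C#N)[CH2:5]1`. On path 1 the alkyne is turned round: C5-C4 forms and C8-C9 forms, giving `C[C:6]1=[CH:7][C@H:8](Cl)[C:9](C#N)=[CH:4][CH2:5]1`, where the cyano-bearing carbon is bonded to the chlorine-bearing carbon. In either case C6-C7 rises to a double bond, C5-C6 and C7-C8 each drop to a single bond, and the triple bond between C4 and C9 ends as a double bond. The reacting atoms form a ring of six at each transition state.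

What would one expect from the structures alone? The forecaster reasoned that the methyl group on C6 would feed electron density toward C5. It reasoned that the chlorine on C8 would push the diene's reactivity to the remote end as well, so that C5 should be the most nucleophilic carbon. On the alkyne, the forecaster thought that the cyano group would leave C4 as the best accepting site. The forecaster judged that pairing C5 with C4 should be the matched arrangement. The forecaster expected that path 1 would have the lower barrier.

An energy scale is needed at this point: unless something else is named, an energy here is an electronic energy at ωB97M-V/def2-TZVP on geometries from B3LYP-D3(BJ)/def2-SVP in the gas phase, and a barrier is counted from the separated molecules. On the two barriers, the blind forecast that path 1 would have the lower barrier does not hold: the barrier in electronic energy above the separated molecules at ωB97M-V/def2-TZVP//B3LYP-D3(BJ)/def2-SVP in the gas phase on path 1, 20.5 kcal/mol, and that on path 2, 19.9 kcal/mol, are about the same.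

How large is the separation between them? In the calculation, the barrier in electronic energy above the separated molecules at ωB97M-V/def2-TZVP//B3LYP-D3(BJ)/def2-SVP in the gas phase of path 2 and that of path 1 lie 0.6 kcal/mol apart, which counts as about the same. As a verdict, path 2 and path 1 lie too close to name a winner.

Do the products tell the paths apart? For the ring-forming step as a whole, the reaction energy in electronic energy between the separate, relaxed molecules of the two sides at ωB97M-V/def2-TZVP//B3LYP-D3(BJ)/def2-SVP in the gas phase on path 1, -67.7 kcal/mol, and that on path 2, -68.3 kcal/mol, are about the same.

Where along the way do the saddle points sit? A convention comes in here: bond orders are Wiberg bond orders in the IAO basis and charges are IAO charges, at B3LYP-D3(BJ)/def2-SVP. With that settled, the transition state is early in both paths.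

How far have the new bonds come on path 2? At its saddle point, C5-C9 has covered 23% of the way to its product bond order at the transition state of path 2, and C8-C4 has covered 33% of the way to its product bond order.

And on path 1? There C5-C4 has covered 41% of the way to its product bond order at the transition state of path 1, whereas C8-C9 has covered 15% of the way to its product bond order. Put as a sequence, at the transition state of path 1, C5-C4 is further along than C8-C9.

What of the charges on the reacting carbons? On the diene ends, the two paths are about the same in the charge on C5 and the charge on C8, all at the transition state. The alkyne carbons of path 2 show a charge of -0.08 e on C9 at the transition state of path 2 and a charge of -0.14 e on C4. Those of path 1 show a charge of -0.14 e on C4 at the transition state of path 1 and a charge of -0.10 e on C9.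

One question remains: what do the barriers look like at the level used for the geometries themselves? There, the barrier in electronic energy above the separated molecules at B3LYP-D3(BJ)/def2-SVP in the gas phase on path 2, 14.1 kcal/mol, is higher than that on path 1, 12.4 kcal/mol.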